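A: We begin at the reactant end of the path, where every bond stands as drawn: `CC(=O)[C:9]1=[CH:5][C@@H:8]2CC[C@H:1]1[C:7]2=[O:6]>>CC(=O)[C:9]1=[CH:1]CC[CH:8]=[CH:5]1.[C-:7]#[O+:6]`.

B: Read me the left side, atom by atom.

A: The reactant holds a ring of six carbons, with a one-carbon ketone bridge across it. Going round the ring we meet C9, C5, C8, two methylene carbons and C1. C9 and C5 share the double bond, and C9 carries an acetyl group. C8 and C1 are the bridgeheads. C1 stands beside C9, and C8 beside C5.

B: And the bridge?

A: That is C7. It is bonded to C8 and C1 and carries O6.

B: What stands on the right side?

A: Carbon monoxide, made of C7 and O6, and a ring of six carbons with two double bonds, the acetyl group still on it. As drawn, from left to right, this step is a cheletropic loss of carbon monoxide from a cyclic ketone to a diene.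

B: Walk me round the new ring. Which bonds must change?

A: C8-C7 and C1-C7 break, and the bridge is gone. C8-C5 rises to a double bond. C9-C1 rises to a double bond. C5-C9 drops to a single bond. C7-O6 rises to a triple bond. The two methylene carbons and the acetyl group are drawn alike on both sides.

B: That leaves plenty open. How high is the climb? Where on the path does the transition state lie? Do the two bonds to C7 change together or one after the other? And how does the product end stand against the reactant end?

A: We need our terms for those. For the energies, barriers are counted from the minimum at the reactant end of the path; unless something else is named they are given in electronic energy, in the gas phase, at B3LYP-D3(BJ)/def2-SVP. The bond orders are of Wiberg's kind, in the IAO basis and the charges are IAO charges.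

B: Then take me onto the climb. What should I watch?

A: Watch the two bonds that hold the bridge, C8-C7 and C1-C7. 4% into the stretch of the path in which the bonds change, the electronic energy at B3LYP-D3(BJ)/def2-SVP in the gas phase stands at 9.0 kcal/mol above the minimum at the reactant end of the path; C8-C7 is 1.73 Å long (bond order 0.79), C1-C7 is 1.56 Å long (0.90).

B: Now the top. Where does the transition state lie?

A: The transition state comes at 53% of the stretch of the path in which the bonds change, and judged by how far the bond changes have come, the transition state is central.

B: What do the two bonds to C7 look like at that point?

A: Look at the same pair of bonds at the saddle point. 53% into the stretch of the path in which the bonds change, the electronic energy at B3LYP-D3(BJ)/def2-SVP in the gas phase stands at 32.7 kcal/mol above the minimum at the reactant end of the path; C8-C7 is 2.27 Å long (bond order 0.30), C1-C7 is 2.00 Å long (0.45). The transition state carries a 32.7 kcal/mol barrier in electronic energy above the minimum at the reactant end of the path at B3LYP-D3(BJ)/def2-SVP in the gas phase. Beside it stands a 36.2 kcal/mol barrier in electronic energy above the minimum at the reactant end of the path at ωB97M-V/def2-TZVP//B3LYP-D3(BJ)/def2-SVP in the gas phase.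

B: Do those two bonds change together or one after the other?

A: Along the path the bonds change in one stage. C8-C7 is further along than C1-C7 at the transition state. Taken bond by bond, C8-C7 reaches half of its change at 39% of the stretch of the path in which the bonds change, and C1-C7 reaches half of its change at 52% of that stretch.

B: What remains of the bridge on the far side of the saddle point?

A: Look once more at the two bonds to C7. 97% into the stretch of the path in which the bonds change, the electronic energy at B3LYP-D3(BJ)/def2-SVP in the gas phase stands at 18.8 kcal/mol above the minimum at the reactant end of the path; C8-C7 is 2.71 Å long (bond order 0.04), C1-C7 is 2.55 Å long (0.07). The point at 97% of that stretch is not the path's end: its energy stands 11.2 kcal/mol above the minimum at the product end of the path. The calculation gives a reaction energy of 7.6 kcal/mol in electronic energy between the minima at the two ends of the path at B3LYP-D3(BJ)/def2-SVP in the gas phase.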